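`C[C:4]1=[CH:9][CH:3]=[CH:8]C1.N#C/[CH:7]=[CH:5]\C#N`

Let us start with the bonds. C4-C7 forms and C8-C5 forms; these are the two new bonds that tie the two molecules to each other. Inside the diene `C[C:4]1=[CH:9][CH:3]=[CH:8]C1`, C4-C9 drops to a single bond and C3-C8 drops to a single bond, while C9-C3 between them rises to a double bond. In the partner `N#C/[CH:7]=[CH:5]\C#N`, C7-C5 drops to a single bond. With labels on the board the whole step is `C[C:4]1=[CH:9][CH:3]=[CH:8]C1.N#C/[CH:7]=[CH:5]\C#N>>C[C@@:4]12C[C@@H:8]([CH:3]=[CH:9]1)[C@@H:5](C#N)[C@H:7]2C#N`.

We read off what sits where. C4 carries the methyl group and C8 carries a hydrogen, and both are joined to the methylene carbon of the five-membered ring. C7 and C5 each carry one cyano group, on the same side of their double bond. In the product `C[C@:4]12[CH:9]=[CH:3][C@H:8](C1)[C@@H:5](C#N)[C@H:7]2C#N` the methylene carbon bridges C4 and C8, and the two cyano groups stand on neighbouring carbons.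

At the saddle point the reacting atoms C4, C9, C3, C8, C5 and C7 form a ring of six atoms, and the approach located is the endo one. The saddle point and the minima on both sides were optimised once, at B3LYP-D3(BJ)/def2-SVP, and every other level is a single point on those structures.

What is open for us now? How high is the barrier at the level of the geometries? What do the other levels give for the same step? And by how much does each of them differ from the starting value?

Before any energy goes on the board we fix the convention: the level is B3LYP-D3(BJ)/def2-SVP in the gas phase and the energies are given in electronic energy, unless something else is named; a barrier is counted from the separated molecules.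

We go through the levels by name, and with the saddle point and the minima on both sides kept as optimised at B3LYP-D3(BJ)/def2-SVP, the barrier in electronic energy above the separated molecules in the gas phase comes to 4.6 kcal/mol at B3LYP-D3(BJ)/def2-SVP, 16.1 kcal/mol at B3LYP/def2-SVP, 6.3 kcal/mol at M06-2X/6-311+G(d,p), 5.8 kcal/mol at M06-2X/6-31G(d), 4.1 kcal/mol at PBE0-D3(BJ)/def2-TZVP and 9.1 kcal/mol at ωB97X-D/6-311+G(d,p).

Next to the barriers we write the reaction energies, beginning with the level of the geometries, where we have a reaction energy in electronic energy between the separate, relaxed molecules of the two sides at B3LYP-D3(BJ)/def2-SVP in the gas phase that comes to -27.7 kcal/mol. The next entry is a reaction energy in electronic energy between the separate, relaxed molecules of the two sides at B3LYP/def2-SVP//B3LYP-D3(BJ)/def2-SVP in the gas phase that comes to -17.3 kcal/mol. Below that we note a reaction energy in electronic energy between the separate, relaxed molecules of the two sides at M06-2X/6-311+G(d,p)//B3LYP-D3(BJ)/def2-SVP in the gas phase that comes to -32.7 kcal/mol, and then a reaction energy in electronic energy between the separate, relaxed molecules of the two sides at M06-2X/6-31G(d)//B3LYP-D3(BJ)/def2-SVP in the gas phase that comes to -34.9 kcal/mol. The fifth line of this column is a reaction energy in electronic energy between the separate, relaxed molecules of the two sides at PBE0-D3(BJ)/def2-TZVP//B3LYP-D3(BJ)/def2-SVP in the gas phase that comes to -33.3 kcal/mol. The column ends with a reaction energy in electronic energy between the separate, relaxed molecules of the two sides at ωB97X-D/6-311+G(d,p)//B3LYP-D3(BJ)/def2-SVP in the gas phase that comes to -32.6 kcal/mol.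

Now we come to the shifts of the barrier, in the same order of levels. Set against B3LYP-D3(BJ)/def2-SVP, B3LYP/def2-SVP//B3LYP-D3(BJ)/def2-SVP raises the barrier, counted from the separated molecules, by 11.5 kcal/mol, both in electronic energy in the gas phase. Set against B3LYP-D3(BJ)/def2-SVP, M06-2X/6-311+G(d,p)//B3LYP-D3(BJ)/def2-SVP raises the barrier, counted from the separated molecules, by 1.7 kcal/mol, both in electronic energy in the gas phase. Set against B3LYP-D3(BJ)/def2-SVP, M06-2X/6-31G(d)//B3LYP-D3(BJ)/def2-SVP raises the barrier, counted from the separated molecules, by 1.2 kcal/mol, both in electronic energy in the gas phase. Set against B3LYP-D3(BJ)/def2-SVP, PBE0-D3(BJ)/def2-TZVP//B3LYP-D3(BJ)/def2-SVP moves the barrier, counted from the separated molecules, by 0.5 kcal/mol, which counts as about the same, both in electronic energy in the gas phase. Set against B3LYP-D3(BJ)/def2-SVP, ωB97X-D/6-311+G(d,p)//B3LYP-D3(BJ)/def2-SVP raises the barrier, counted from the separated molecules, by 4.5 kcal/mol, both in electronic energy in the gas phase.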